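What the forecaster could see was the pair of drawn structures, the list of bonds that change, and the method by which the answer was to be obtained. What it could not see was any energy, any distance or any bond order from the calculation itself. The case is `[CH:9]#[N+:6][NH-:2].COC[C:3]#[CH:1]>>COC[c:3]1[cH:9][n:6][nH:2][cH:1]1`, and partner A is `[CH:9]#[N+:6][NH-:2]`, which bears N2, N6 and C9, and partner B is `[CH:1]#[C:3]COC`, which bears C1 and C3. As drawn, partner A is a chain of three heavy atoms, with C9 at one end and N2 at the other and N6 between them, N6 carrying the formal positive charge and N2 the formal negative one. Partner B is an alkyne whose C1 bears a hydrogen and whose C3 bears the methoxymethyl group. Two bonds form: C9-C3 closes at the substituted alkyne carbon, and N2-C1 closes at the unsubstituted one. The product `COC[c:3]1[cH:9][n:6][nH:2][cH:1]1` is a ring of five atoms, with the methoxymethyl group on C3.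

The forecaster reasoned that both new bonds would be made in one transition state, though unevenly. It thought that the carbon end of partner A should be the stronger nucleophile of the two ends, and that C9-C3 should therefore be the shorter of the forming bonds at the saddle point. N2-C1 was expected to be the longer one, because the forecaster judged the nitrogen end to be the poorer nucleophile toward the unsubstituted carbon. On the position of the saddle point, the forecaster argued that partner A should be a reactive species and that the ring closure should release a great deal of energy. From this it concluded that the transition state would come early, with both forming bonds still long. For the barrier, the forecaster assumed a preformed complex as the starting point. It expected some cost from bonding C9 to the substituted carbon and from the partial loss of the pi systems of both partners.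

Geometry comes before energy. In the optimised saddle point the reacting atoms make a ring of five atoms, and the carbon-carbon contact shows a C9-C3 distance of 2.34 Å at the transition state. On this distance, the forecast of 2.22 Å for C9-C3 came out 0.12 Å too short, which counts as a hit. The same bond ends the path with a C9-C3 distance of 1.42 Å at the product end of the path. The nitrogen-carbon contact appears with an N2-C1 distance of 2.39 Å at the transition state. The forecast of 2.42 Å for N2-C1 came out 0.03 Å too long, which counts as a hit. For reference, the closed ring has an N2-C1 distance of 1.36 Å at the product end of the path.

Distances alone leave open how far the bonding has changed, and a convention is needed for that question: by bond order is meant the Wiberg bond order in the IAO basis, by charge the IAO charge, at B3LYP-D3(BJ)/def2-SVP. In these terms the saddle point has C9-C3 with a bond order of 0.23 at the transition state and N2-C1 with a bond order of 0.21. On the same scale, C9-C3 has covered 17% of the way to its product bond order, and N2-C1 has covered 16% of the way to its product bond order. The three bonds of the starting pi systems can be read in the same way, and the computed structure carries N6-N2 with a bond order of 1.50, C9-N6 with a bond order of 2.13 and C3-C1 with a bond order of 2.63. The measure that gathers these changes into one figure is a synchronicity of 0.97 at the transition state. As regards the exchange of charge between the two molecules, partner A has given up 0.04 e of charge at the transition state. Concerning the place of the saddle point along the path, the blind forecast that the transition state would be early holds: this is an early transition state.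

The energies need their own convention: unless something else is named, an energy here is an electronic energy at ωB97X-D/def2-TZVP on geometries from B3LYP-D3(BJ)/def2-SVP in the gas phase, and a barrier is counted from the complex of the two partners. Across the whole path the calculation finds a reaction energy of -107.1 kcal/mol in electronic energy between the minima at the two ends of the path at ωB97X-D/def2-TZVP//B3LYP-D3(BJ)/def2-SVP in the gas phase. The climb to the saddle point comes out as a 14.0 kcal/mol barrier in electronic energy above the complex of the two partners at ωB97X-D/def2-TZVP//B3LYP-D3(BJ)/def2-SVP in the gas phase. With respect to that quantity, the blind forecast of 13.0 kcal/mol for the barrier in electronic energy above the complex of the two partners at ωB97X-D/def2-TZVP//B3LYP-D3(BJ)/def2-SVP in the gas phase came out 1.0 kcal/mol too low, which counts as a hit.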